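Two bonds have to be made in `C/[N+:5]([CH2-:2])=[CH:9]/C#N.COC[N:1]=[CH2:7]>>COC[N:1]1[C@H:9](C#N)[N:5](C)[CH2:2][CH2:7]1`: C9-N1 and C2-C7. As drawn, no bond breaks, and N1-C7 and N5-C9 each drop to a single bond.

The first partner, `[CH2-:2]/[N+:5](C)=[CH:9]\C#N`, carries its formal charges on neighbouring atoms: the negative charge stands on the methylene carbon C2, the positive charge on N5. N5 also bears a methyl group. C9, the carbon drawn doubly bonded to N5, bears the cyano group and one hydrogen. The second partner, `[CH2:7]=[N:1]COC`, has its double bond between N1 and the methylene carbon C7, and N1 bears the methoxymethyl group.

Each partner therefore brings two reacting atoms. C2 is joined to C7 in the drawing of the product, and C9 is joined to N1. The product, `COC[N:1]1[CH2:7][CH2:2][N:5](C)[C@H:9]1C#N`, holds a five-membered ring. Going round it, one meets N1, C9, N5, C2 and C7, and C7 is bonded back to N1. C2 and C7 are now two neighbouring methylene carbons, C9 still bears the cyano group, and N5 still bears the methyl group.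

As drawn, from left to right, this step is a 1,3-dipolar cycloaddition of an azomethine ylide to an imine.

The path needs its terms. Unless something else is named, an energy here is an electronic energy at B3LYP-D3(BJ)/def2-SVP in the gas phase and a barrier is counted from the complex of the two partners. Charges are IAO charges and bond orders are Wiberg bond orders in the IAO basis.

The atoms to watch are C9 and N1, and C2 and C7. At 3% of the stretch of the path in which the bonds change, the electronic energy at B3LYP-D3(BJ)/def2-SVP in the gas phase is 3.1 kcal/mol above the complex of the two partners, with C9-N1 at 2.84 Å (bond order 0.05), C2-C7 at 2.70 Å (0.08).

Where does the transition state lie? 41% of the stretch of the path in which the bonds change lies before the transition state.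

How high does it stand? The calculation gives a barrier of 8.2 kcal/mol in electronic energy above the complex of the two partners at B3LYP-D3(BJ)/def2-SVP in the gas phase, and beside it stands a barrier of 10.3 kcal/mol in electronic energy above the complex of the two partners at ωB97M-V/def2-TZVP//B3LYP-D3(BJ)/def2-SVP in the gas phase.

How far have the two forming bonds changed at that transition state? The two forming bonds have made 32% of their change in bond order at the transition state, on average: by that measure (under 40% early, over 60% late) it is early; where it lies on the way, in per cent of the stretch, is another measure.

The optimised transition state has the exo shape. The path has a single stage.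

Now once more to C9-N1 and C2-C7, the two bonds being made. At 97% of the stretch of the path in which the bonds change, the electronic energy at B3LYP-D3(BJ)/def2-SVP in the gas phase is 28.7 kcal/mol below the complex of the two partners, with C9-N1 at 1.67 Å (bond order 0.85), C2-C7 at 1.55 Å (0.98). At 97% of that stretch the path is not yet at its end: the energy there lies 11.7 kcal/mol above the minimum at the product end of the path. The calculation gives a -40.4 kcal/mol reaction energy in electronic energy between the minima at the two ends of the path at B3LYP-D3(BJ)/def2-SVP in the gas phase.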